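`C[O:3][C:1]1(C)C[O:8][CH2:2]1`

The ring of atoms in which the bonds change holds four atoms at the saddle point, C1, O3, C2 and O8, in the step `C[O:3][C:1]1(C)C[O:8][CH2:2]1>>C[O:3][CH2:2][C:1]1(C)C[O:8]1`. What changes in this step is this: two carbon-oxygen bonds form and two carbon-oxygen bonds break; the class of this step holds steps that start from one molecule, taken from two public data sets and computed anew, that share one pattern of such changes with it. Of a structure only the changing bonds, and which of them have an atom in common, decide on membership; 9 non-hydrogen atoms is the largest member's size. The reactant is an oxetane, whose four-membered ring consists of C1, the methylene carbon C2, the ring oxygen O8 and an unlabelled methylene carbon. C1 is bonded to both ring carbons and also bears a methyl group and the methoxy oxygen O3, whose other neighbour is a methyl carbon. C2 bears two hydrogens, and its two further neighbours are C1 and O8. The bond C1-O3 breaks, which removes the methoxy oxygen from the ring carbon. The bond C2-O8 breaks, and the oxetane ring opens there. The bond C1-O8 forms between the ring oxygen and the quaternary carbon. The bond C2-O3 forms between the methoxy oxygen and the methylene carbon. The product is an oxirane: its new three-membered ring consists of C1, O8 and the unlabelled methylene carbon. C1 now bears a methyl group and a methoxymethyl group, in which C2 carries O3 and two hydrogens. Measured from the minimum at the reactant end of the path, the two barriers share one level, B3LYP-D3(BJ)/def2-SVP in the gas phase, which also gave geometries and harmonic frequencies; in this class one molecule passes through the saddle point. Zero-point energy is what a molecule's vibrations keep at absolute zero; a barrier takes in its change from starting point to saddle point. For this step the calculation gives 76.5 kcal/mol in electronic energy and 73.1 kcal/mol with zero-point energy: its correction is -3.4 kcal/mol. The class is counted over 127 steps: their median correction is -3.4 kcal/mol, and four in five of them fall between -4.2 kcal/mol and -2.8 kcal/mol; the step told here lies inside that range. With only the electronic barrier of a further step in hand: take off 3.4 kcal/mol, keep 0.8 kcal/mol as margin; at least four of five counted steps lay inside. On this step the rule predicts 73.1 kcal/mol, the calculation finds 73.1 kcal/mol, 0.0 kcal/mol away, inside the margin.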